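The question is how high the barrier of this step stands, and what that height depends on. The structures as drawn are `Brc1ccc(/[N:6]=[CH:4]/[O:1][c:2]2ccccc2)cc1>>Brc1ccc([N:6]([CH:4]=[O:1])[c:2]2ccccc2)cc1`. On the left, N6 carries the bromophenyl ring and is double-bonded to C4, which carries one hydrogen and O1, and O1 carries the phenyl ring through C2. On the right, N6 carries both aryl rings, and O1 is a carbonyl oxygen on C4. C2-N6 forms and C2-O1 breaks in the same step. O1-C4 rises to a double bond, and C4-N6 drops to a single bond.

The step drawn here, read from left to right, is a Chapman rearrangement.

Several costs would be expected from the structures. The forecaster reasoned that the phenyl ring carried no electron-withdrawing substituent to activate C2 toward attack. The bent approach of N6 to C2 should add to the cost. The forecaster judged N6 to be a moderate nucleophile, its lone pair partly delocalized into the bromophenyl ring. The bromine should be too remote to matter.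

For the end of the step, the forecaster reasoned that a strong carbonyl double bond and amide delocalization should favour the product. The trade of an aryl-oxygen bond for an aryl-nitrogen bond was expected to be roughly even. Two aryl rings on N6 would twist one ring out of conjugation and temper the gain.

What follows is electronic energy at ωB97M-V/def2-TZVP on geometries from B3LYP-D3(BJ)/def2-SVP in the gas phase wherever nothing else is named, with each barrier counted from the reactant at its lowest located minimum. The calculation gives a barrier of 45.4 kcal/mol in electronic energy above the reactant at its lowest located minimum at ωB97M-V/def2-TZVP//B3LYP-D3(BJ)/def2-SVP in the gas phase. The blind forecast of 39.0 kcal/mol for the barrier in electronic energy above the reactant at its lowest located minimum at ωB97M-V/def2-TZVP//B3LYP-D3(BJ)/def2-SVP in the gas phase lies 6.4 kcal/mol under the calculated value.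

The starting point of the count comes next. A second zero is available, and with it the same saddle point carries a barrier of 46.4 kcal/mol in electronic energy above the minimum at the reactant end of the path at ωB97M-V/def2-TZVP//B3LYP-D3(BJ)/def2-SVP in the gas phase.

Then comes the level of theory. Keeping the structures of the saddle point and of the minima on both sides as B3LYP-D3(BJ)/def2-SVP gave them, the barrier in electronic energy above the reactant at its lowest located minimum in the gas phase is 44.8 kcal/mol at B3LYP-D3(BJ)/def2-SVP, 45.1 kcal/mol at PBE0-D3(BJ)/def2-SVP, 43.5 kcal/mol at PBE0-D3(BJ)/def2-TZVP, 45.9 kcal/mol at ωB97X-D/def2-TZVP and 45.4 kcal/mol at ωB97M-V/def2-TZVP. Within that series, set against B3LYP-D3(BJ)/def2-SVP, PBE0-D3(BJ)/def2-SVP//B3LYP-D3(BJ)/def2-SVP moves the barrier, counted from the reactant at its lowest located minimum, by 0.3 kcal/mol, which counts as about the same, both in electronic energy in the gas phase. In the same comparison, set against B3LYP-D3(BJ)/def2-SVP, PBE0-D3(BJ)/def2-TZVP//B3LYP-D3(BJ)/def2-SVP lowers the barrier, counted from the reactant at its lowest located minimum, by 1.3 kcal/mol, both in electronic energy in the gas phase.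

Solvent enters last. One solvent gives a first pair of shifts: going from the gas phase to a conductor-like polarizable continuum model of acetonitrile at B3LYP-D3(BJ)/def2-SVP, in electronic energy, lowers the barrier, counted from the reactant at its lowest located minimum, by 2.2 kcal/mol, and going from the gas phase to the SMD (solvation model based on density) continuum model of acetonitrile at B3LYP-D3(BJ)/def2-SVP, in electronic energy, lowers the barrier, counted from the reactant at its lowest located minimum, by 2.5 kcal/mol. The other solvent gives a second pair: going from the gas phase to a conductor-like polarizable continuum model of toluene at B3LYP-D3(BJ)/def2-SVP, in electronic energy, lowers the barrier, counted from the reactant at its lowest located minimum, by 1.2 kcal/mol, and going from the gas phase to the SMD (solvation model based on density) continuum model of toluene at B3LYP-D3(BJ)/def2-SVP, in electronic energy, lowers the barrier, counted from the reactant at its lowest located minimum, by 1.3 kcal/mol.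

The step ends at a reaction energy of -16.2 kcal/mol in electronic energy between the minima at the two ends of the path at ωB97M-V/def2-TZVP//B3LYP-D3(BJ)/def2-SVP in the gas phase. The geometry's own level gives a reaction energy of -17.4 kcal/mol in electronic energy between the minima at the two ends of the path at B3LYP-D3(BJ)/def2-SVP in the gas phase. The separate molecules show a reaction energy of -17.7 kcal/mol in electronic energy between the separate, relaxed molecules of the two sides at ωB97M-V/def2-TZVP//B3LYP-D3(BJ)/def2-SVP in the gas phase. The blind forecast of -17.0 kcal/mol for the reaction energy in electronic energy between the separate, relaxed molecules of the two sides at ωB97M-V/def2-TZVP//B3LYP-D3(BJ)/def2-SVP in the gas phase lies 0.7 kcal/mol over the calculated value and counts as a hit.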